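We begin with the bonds that have to change, read off one member, the 2-fluorophenyl one: `C[C:1]1(C)[CH:6]=[CH:3][C:9](c2ccccc2F)=[CH:4][S:2]1>>C[C:1](C)=[CH:6]/[CH:3]=[C:9](/c1ccccc1F)[CH:4]=[S:2]`. Here S2-C1 breaks and the ring opens. S2-C4 rises to a double bond, C1-C6 rises to a double bond, and C3-C9 rises to a double bond as well. C6-C3 drops to a single bond, and so does C9-C4. All ten members share this step: a six-membered ring holding one sulfur atom opens to a chain that ends in a carbon-sulfur double bond.

What differs is the group on C9, the ring carbon between C3 and C4, with C4 joining it to S2. Seven members carry an aryl ring directly on C9, as in `C[C:1]1(C)[CH:6]=[CH:3][C:9](c2ccc(C#N)cc2)=[CH:4][S:2]1`. Of these, the 2-fluorophenyl and pentafluorophenyl members bear fluorine on that ring, while the 4-cyanophenyl, 4-nitrophenyl, 4-bromophenyl, 3-cyanophenyl and 3-nitrophenyl members bear one other group. In the phenoxy member, `C[C:1]1(C)[CH:6]=[CH:3][C:9](Oc2ccccc2)=[CH:4][S:2]1`, an oxygen atom links the benzene ring to C9. The ethyl and cyclopropyl members, `CCC1=CSC(C)(C)C=C1` and `CC1(C)C=CC(C2CC2)=CS1`, attach a saturated carbon there.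

So we have two questions on the board. How high is the climb in each member, and what else changes from one member to the next?

Let us fix our terms for the energies: barriers are counted from the reactant at its lowest located minimum; unless something else is named they are given in electronic energy, in the gas phase, at ωB97M-V/def2-TZVP//B3LYP-D3(BJ)/def2-SVP. We set the members side by side in pairs. Starting with two aryl members, the barrier in electronic energy above the reactant at its lowest located minimum at ωB97M-V/def2-TZVP//B3LYP-D3(BJ)/def2-SVP in the gas phase for the 2-fluorophenyl member, 31.7 kcal/mol, and that for the 4-cyanophenyl member, 31.8 kcal/mol, are about the same. The next pair puts an aryl member beside the oxygen-linked one, and the barrier in electronic energy above the reactant at its lowest located minimum at ωB97M-V/def2-TZVP//B3LYP-D3(BJ)/def2-SVP in the gas phase for the 4-nitrophenyl member, 31.9 kcal/mol, and that for the phenoxy member, 31.2 kcal/mol, are about the same. Now we take ethyl with pentafluorophenyl: the barrier in electronic energy above the reactant at its lowest located minimum at ωB97M-V/def2-TZVP//B3LYP-D3(BJ)/def2-SVP in the gas phase for the pentafluorophenyl member, 31.7 kcal/mol, is lower than that for the ethyl member, 32.9 kcal/mol. For the two members with a group at the same ring place, the barrier in electronic energy above the reactant at its lowest located minimum at ωB97M-V/def2-TZVP//B3LYP-D3(BJ)/def2-SVP in the gas phase for the 3-cyanophenyl member, 31.9 kcal/mol, and that for the 3-nitrophenyl member, 31.9 kcal/mol, are about the same. Our last pair is cyclopropyl and 4-bromophenyl, where the barrier in electronic energy above the reactant at its lowest located minimum at ωB97M-V/def2-TZVP//B3LYP-D3(BJ)/def2-SVP in the gas phase for the cyclopropyl member, 32.9 kcal/mol, and that for the 4-bromophenyl member, 32.0 kcal/mol, are about the same. Across the whole set we have a range of 1.7 kcal/mol between the lowest and the highest value of the barrier in electronic energy above the reactant at its lowest located minimum at ωB97M-V/def2-TZVP//B3LYP-D3(BJ)/def2-SVP in the gas phase in the series.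

Now one other quantity: how far apart are S2 and C1 at the saddle point? Among the aryl members with one group, the optimised structures have an S2-C1 distance of 2.70 Å at the transition state of the 4-cyanophenyl member, an S2-C1 distance of 2.71 Å at the transition state of the 4-nitrophenyl member and an S2-C1 distance of 2.68 Å at the transition state of the 4-bromophenyl member. Next to them we write an S2-C1 distance of 2.69 Å at the transition state of the 3-cyanophenyl member and an S2-C1 distance of 2.69 Å at the transition state of the 3-nitrophenyl member. The fluorine-bearing rings come with an S2-C1 distance of 2.68 Å at the transition state of the 2-fluorophenyl member and an S2-C1 distance of 2.68 Å at the transition state of the pentafluorophenyl member. With oxygen on C9 we read an S2-C1 distance of 2.60 Å at the transition state of the phenoxy member. The saturated groups have an S2-C1 distance of 2.64 Å at the transition state of the ethyl member and an S2-C1 distance of 2.62 Å at the transition state of the cyclopropyl member.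

We turn to bond orders, and for these bond orders are Wiberg bond orders in the IAO basis, at B3LYP-D3(BJ)/def2-SVP. Where along its path does the breaking bond stand at the saddle point? The transition state is late in all ten members. Looking at individual members, S2-C1 has made 70% of its change in bond order at the transition state of the phenoxy member, while S2-C1 has made 73% of its change in bond order at the transition state of the cyclopropyl member. On the same board, S2-C1 has made 74% of its change in bond order at the transition state of the ethyl member, and S2-C1 has made 79% of its change in bond order at the transition state of the 4-nitrophenyl member.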